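Which bonds change between diazoethane and acrylamide, and how high is the barrier of that step? In `C[CH:2]=[N+:5]=[N-:1].NC(=O)[CH:7]=[CH2:6]>>C[C@@H:2]1[N:5]=[N:1][C@@H:7](C(N)=O)[CH2:6]1`, a methyl group and one hydrogen sit on C2 of the diazo compound, and the amide group and one hydrogen sit on C7 of the alkene. The step drawn here, read from left to right, is a 1,3-dipolar cycloaddition of a diazo compound to an alkene.

Diazoethane, `C[CH:2]=[N+:5]=[N-:1]`, has a chain of three reacting atoms: C2 is drawn double-bonded to N5, and N5 double-bonded to N1. The formal positive charge stands on N5, the middle atom, and the formal negative charge stands on the terminal N1. The methyl carbon is attached to C2 and is in no bond that changes. Acrylamide, `NC(=O)[CH:7]=[CH2:6]`, has its carbon-carbon double bond between C6 and C7. C6 is a methylene end with two hydrogens and no other group. C7 carries the amide carbon, which bears a carbonyl oxygen and an amino group. The atoms of the amide group are in no bond that changes.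

Two bonds form, and each joins an end of the diazo chain to an end of the alkene. The carbon end of the chain, C2, binds the methylene end, C6, in the new bond C2-C6. The nitrogen end, N1, binds the amide-bearing carbon, C7, in the new bond N1-C7. C2-N5 drops to a single bond. C6-C7 drops to a single bond. N5-N1 is drawn as a double bond on both sides of the arrow. The product, `C[C@H:2]1[CH2:6][C@H:7](C(N)=O)[N:1]=[N:5]1`, is a five-membered ring of C2, N5, N1, C7 and C6, with no formal charge on either nitrogen; C2, with its methyl group, and C7, with its amide group, are each drawn as a stereocentre.

B3LYP-D3(BJ)/def2-SVP, gas phase, for energies, geometries and harmonic frequencies alike; in this class two molecules meet at the saddle point, and both barriers count from the separated molecules. The energy that vibrations keep at absolute zero, the zero-point energy, differs between starting point and saddle point: that difference is added. This reaction's barrier: 3.9 kcal/mol in electronic energy, 5.7 kcal/mol with zero-point energy; the correction is +1.8 kcal/mol. Four in five of 641 counted reactions of the class show a correction from +1.2 kcal/mol to +2.0 kcal/mol, median +1.6 kcal/mol. For a further reaction of the class: its electronic barrier plus 1.6 kcal/mol, margin 0.4 kcal/mol: enough in at least four of five counted reactions. This reaction's own sum, 5.5 kcal/mol, misses the computed 5.7 kcal/mol by 0.2 kcal/mol: inside the margin.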